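I start from the bonds of `C[C:5]([CH3:8])=[C:2](C)[N-:4][N+:1]#[C:9]c1ccccc1Cl>>C[C:5](=[CH2:8])/[C:2](C)=[N:4]\[N:1]=[CH:9]\c1ccccc1Cl`: H8-C8 has to break and H8-C9 has to form. The step drawn here, read from left to right, is a [1,6] shift of hydrogen from a methyl group, cis to the dipole on the far carbon of the vinyl group, to the nitrile carbon of an N-vinyl nitrile imine, giving an azine. This shift is one of two rival steps of this nitrile imine, and this calculation does not show it to beat the other, ring closure to a 4H-pyrazole.

I read the rest off the drawing. C8 is a methyl carbon on C5, and C5 also bears another methyl group. C5 is double-bonded to C2, which carries a methyl group and N4. N4 has the formal minus charge and N1 the formal plus charge. N1 is triple-bonded to C9, and C9 carries the chlorine-bearing benzene ring. H8 leaves C8 and ends on C9. The drawing also rewrites the atoms between them. C8-C5 rises to a double bond. C5-C2 drops to a single bond. C2-N4 rises to a double bond. N1-C9 is triple on the left and double on the right.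

I fix my terms now: by bond order is meant the Wiberg bond order in the IAO basis, by charge the IAO charge, at B3LYP-D3(BJ)/def2-SVP. Then my questions. How long are the two bonds to H8 at the saddle point? Which one has come further? Does H8 change its charge on the way across? What has happened between C8 and C9? How high is the climb, and where does the step end?

Lengths come next. I begin with an H8-C8 distance of 1.10 Å at the reactant end of the path. The saddle point has H8-C9 at 1.40 Å and H8-C8 at 1.31 Å at the transition state. The product has an H8-C9 distance of 1.10 Å at the product end of the path.

Now the progress of each bond. H8-C9 has made 43% of its change in bond order at the transition state, and H8-C8 has made 44% of its change in bond order. At the transition state, H8-C8 and H8-C9 are about equally far along, with a synchronicity of 0.99 at the transition state. The saddle point is central, and the path has a single stage.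

Now the charge. H8 has 0.13 e on H8 at the reactant end of the path and 0.13 e on H8 at the transition state. C9 has 0.01 e on C9 at the reactant end of the path and -0.01 e on C9 at the transition state.

I move to the atoms in between. The optimised saddle point has a bond order of 1.26 for C8-C5, a bond order of 1.47 for C5-C2 and a bond order of 1.28 for C2-N4. Toward the far end I read a bond order of 1.39 for N4-N1 and a bond order of 1.89 for N1-C9.

Now the energy. Unless something else is named, an energy here is a free energy (harmonic, 1 atm) at ωB97M-V/def2-TZVP on geometries from B3LYP-D3(BJ)/def2-SVP in the gas phase and a barrier is counted from the minimum at the reactant end of the path. The climb comes out as a barrier of 21.3 kcal/mol in free energy (harmonic, 1 atm) above the minimum at the reactant end of the path at ωB97M-V/def2-TZVP//B3LYP-D3(BJ)/def2-SVP in the gas phase. The step ends with a reaction energy of -29.8 kcal/mol in free energy (harmonic, 1 atm) between the minima at the two ends of the path at ωB97M-V/def2-TZVP//B3LYP-D3(BJ)/def2-SVP in the gas phase.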